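How high is the barrier when one aromatic ring swings past another in these molecules? Begin with the drawings.

Here is `C[S:2][c:1]1[n:6]([c:5](c2c(cccc2)n1)=S)-[c:8]1[c:7](ccc[c:4]1F)[F:3]`, compound P, and here is `c1(c(Cl)cc(cc1Cl)C(F)(F)F)-n1n[c:17](SC)[c:10](-[c:13]2[cH:16]ccc[c:15]2[S:9]C)[c:14]1[NH2:12]`, compound Q. In each the step is the passage of two joined aromatic rings through a common plane. To estimate such a step, find the axis, list the atoms beside it, pair them as the rings pass, and then ask what else must move.

In compound P the axis N6-C8 runs from a ring nitrogen of a quinazoline system to a benzene ring. In compound Q the axis C13-C10 runs from a benzene ring to a carbon of a pyrazole, carbon to carbon. The origin of the energies and structures is OrbMol v2, a neural network potential. Now read the neighbours of each axis.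

Around N6-C8 of compound P, C4 bears a fluorine, C7 bears a fluorine, C1 bears a sulfur substituent and C5 bears a sulfur substituent. Next to the axis of compound Q, C15 bears a sulfur substituent, C16 bears a hydrogen, C17 bears a sulfur substituent and C14 bears an amino group. Halogens flank only the axis of compound P. Its sulfur on C1 carries a methyl group, and its sulfur on C5 is doubly bonded to that carbon. In compound Q, S9 and the sulfur on C17 each carry a methyl group.

Take compound P through its turn first. Going through the plane brings C1 of compound P past C7 and C5 past C4. Where C1 of compound P passes C7, the nearest approach is S2···F3 at 2.74 Å. In the starting form the twist of one ring against the other of compound P is about 90°, at the top of the barrier 6°, in the final form about 90°. The energies now need a common reference. Barriers start from the first minimum, as gas-phase electronic energy. On this path compound P crosses a saddle point 37.1 kcal/mol above the start for compound P. Each barrier comes from one starting conformer only. The end of compound P lies at 0.0 kcal/mol against the start, which counts as level.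

Now pair the atoms of compound Q in the same way. In the flat form of compound Q C15 lines up with C14, and C16 with C17. At the top of the barrier, where C15 of compound Q meets C14, S9···H12 is down to 2.11 Å. The twist of one ring against the other of compound Q reads 6° at the top of the barrier, against about 55° in the starting form and about 60° in the final form. Next, look at the groups hanging from the paired atoms. A turn about S9-C15 of compound Q comes with the motion. C14-N12 of compound Q turns as well on the way. The whole path asks for a climb of 16.1 kcal/mol to the saddle point for compound Q. Counted from the start, the final form of compound Q is 1.5 kcal/mol higher.

Keep the limits of these numbers in view as you compare them. One way over the top was found in each molecule, and more may exist. Each path here is a single computed route, read from its own drawing. The potential aims to copy ωB97M-V with def2-TZVPD. Look once again at the drawings, this time away from the axes. Compound P has a fused benzene ring as part of its quinazoline core, and compound Q has a phenyl ring on a pyrazole nitrogen, bearing two chlorines and a trifluoromethyl group. The molecules differ in more than the groups next to the axis. With that in mind, here is the answer to your question, the two barriers set side by side. Compound P has the higher barrier, 21.0 kcal/mol above that of compound Q.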